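The bonds at issue in `Cl[C:6](=[CH2:9])[CH:2]=[O:5].C1C[CH:4]=[CH:3]O1>>Cl[C:6]1=[CH:2][O:5][C@@H:4]2CCO[C@@H:3]2[CH2:9]1` are C9-C3 and O5-C4, which are new, and C6-C2, C9-C6, C2-O5 and C3-C4, which change their order. As drawn, from left to right, this step is a hetero-Diels-Alder reaction of a heterodiene with an alkene.

The heterodiene is `[CH2:9]=[C:6](Cl)[CH:2]=[O:5]`, an open-chain aldehyde of three carbons, in which O5, C2, C6 and C9 form a chain of four atoms with a double bond at each end. O5 is the carbonyl oxygen. C2 is the aldehyde carbon and carries one hydrogen. C6 carries the chlorine atom, and C9 is a methylene end with two hydrogens. The alkene is `[CH:4]1=[CH:3]OCC1`, a five-membered ring of one oxygen and four carbons, with its double bond between C3 and C4. C3 is bonded to the ring oxygen and carries one hydrogen; C4 carries one hydrogen and is bonded to a ring methylene group.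

Two bonds form: C9 of the heterodiene joins C3 of the alkene, and O5 joins C4. The carbon-oxygen bond C2-O5 drops to a single bond, as do C9-C6 and C3-C4, while C6-C2 rises to a double bond. The chlorine atom stays on C6.

The product `Cl[C:6]1=[CH:2][O:5][C@@H:4]2CCO[C@@H:3]2[CH2:9]1` holds a new six-membered ring of O5, C2, C6, C9, C3 and C4, fused to the old five-membered ring at C3-C4. C3 now bears C9 beside the old ring oxygen, C4 bears O5, and both are stereocentres as drawn.

Gas phase, electronic energies, barriers from the separated molecules; the geometries come from B3LYP-D3(BJ)/def2-SVP. This step's barrier reads 24.0 kcal/mol at B3LYP/def2-SVP and 17.0 kcal/mol at B3LYP-D3(BJ)/def2-SVP, a move by -7.0 kcal/mol. The 153 steps of its class computed alike show -7.4 kcal/mol in the median for that change, eight of ten between -8.5 kcal/mol and -6.5 kcal/mol: this step lies inside that span. In eight of ten or more of these steps the class's median, added to the barrier at B3LYP/def2-SVP, gave the barrier at B3LYP-D3(BJ)/def2-SVP to within 1.1 kcal/mol: on a next step of the class computed alike allow for that much. For this step the sum is 16.6 kcal/mol and the barrier at B3LYP-D3(BJ)/def2-SVP 17.0 kcal/mol: 0.4 kcal/mol apart, within the allowance.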